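`[CH:2]#[N+:1][NH-:6].O=[N+]([O-])/[CH:3]=[CH:9]/C1CC1`

Start with what sits on the alkene. In all four members C3 carries the nitro group and C9 carries the group that varies, and each of these two carbons also keeps one hydrogen. The other partner is always `[CH:2]#[N+:1][NH-:6]`, a chain of C2, N1 and N6, with a hydrogen on C2, a hydrogen on N6, a formal plus on N1 and a formal minus on N6.

C2 ends up on C9 and N6 ends up on C3. C2-C9 forms, N6-C3 forms, and C9-C3 drops to a single bond. No bond breaks as drawn. At the transition state the reacting atoms form a ring of five atoms. For the cyclopropyl member the whole change is `[CH:2]#[N+:1][NH-:6].O=[N+]([O-])/[CH:3]=[CH:9]/C1CC1>>O=[N+]([O-])[C@H:3]1[NH:6][N:1]=[CH:2][C@@H:9]1C1CC1`. The drawn product has a double bond between C2 and N1, and the nitro group stays on C3.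

What differs is only the group on C9, so the change sits directly on a reacting atom, next door to the carbon with the nitro group. Three members attach that group through carbon: cyclopropyl, a three-membered ring; tert-butyl, a carbon with three methyl groups; and ethyl, a methylene with one methyl. The methoxy member, `CO/C=C/[N+](=O)[O-]`, attaches it through oxygen.

The forecaster reasoned that the barrier would be governed by how far the group on C9 tempered the electron poverty of that carbon and how much it stood in the way of C2. The forecaster expected ethyl to be lowest, as a slender and weak donor. The forecaster judged that cyclopropyl would come next, as a somewhat larger group and a better conjugating donor. tert-Butyl should come above both, with its three methyl groups standing close to the forming C2-C9 bond. The forecaster reasoned that the oxygen lone pair of methoxy would pass through the double bond into the nitro group, stabilising the reactant and deactivating C9. That should cost more than the size of tert-butyl, and the forecaster expected methoxy to be highest.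

Now the energies. Unless something else is named, an energy here is an electronic energy at ωB97M-V/def2-TZVP on geometries from B3LYP-D3(BJ)/def2-SVP in the gas phase, and a barrier is counted from the separated molecules. On the four barriers, the blind forecast that the barriers would rise in the order the ethyl member, the cyclopropyl member, the tert-butyl member and the methoxy member holds as far as the calculation tells them apart: in rising order of the barrier in electronic energy above the separated molecules at ωB97M-V/def2-TZVP//B3LYP-D3(BJ)/def2-SVP in the gas phase: the ethyl member, 4.4 kcal/mol, and the tert-butyl member, 4.7 kcal/mol, and the cyclopropyl member, 5.0 kcal/mol, about the same; the methoxy member, 8.5 kcal/mol. That leaves a range of 4.1 kcal/mol between the lowest and the highest value of the barrier in electronic energy above the separated molecules at ωB97M-V/def2-TZVP//B3LYP-D3(BJ)/def2-SVP in the gas phase in the series. Beside it stands a range of 4.0 kcal/mol between the lowest and the highest value of the barrier in electronic energy above the separated molecules at B3LYP-D3(BJ)/def2-SVP in the gas phase in the series.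

Which other quantity shifts along the series? Take the reaction energy first. Forming the ring gives a reaction energy of -69.7 kcal/mol in electronic energy between the separate, relaxed molecules of the two sides at ωB97M-V/def2-TZVP//B3LYP-D3(BJ)/def2-SVP in the gas phase for the cyclopropyl member. Beside it stands a reaction energy of -71.3 kcal/mol in electronic energy between the separate, relaxed molecules of the two sides at ωB97M-V/def2-TZVP//B3LYP-D3(BJ)/def2-SVP in the gas phase for the tert-butyl member. Then comes a reaction energy of -63.7 kcal/mol in electronic energy between the separate, relaxed molecules of the two sides at ωB97M-V/def2-TZVP//B3LYP-D3(BJ)/def2-SVP in the gas phase for the methoxy member. And there is a reaction energy of -70.7 kcal/mol in electronic energy between the separate, relaxed molecules of the two sides at ωB97M-V/def2-TZVP//B3LYP-D3(BJ)/def2-SVP in the gas phase for the ethyl member.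

Next, the transition states themselves, for which the charges are IAO charges and the bond orders are of Wiberg's kind, in the IAO basis, at B3LYP-D3(BJ)/def2-SVP. The transition state is early in all four members. At the bond that joins the two carbons, in rising order of the share of its change in bond order that C2-C9 has made at the transition state: the ethyl member, 31%, and the tert-butyl member, 31%, and the cyclopropyl member, 32%, about the same; the methoxy member, 38%. On the other side of the ring, N6-C3 has made 18% of its change in bond order at the transition state of the cyclopropyl member, and N6-C3 has made 18% of its change in bond order at the transition state of the tert-butyl member. Likewise, N6-C3 has made 20% of its change in bond order at the transition state of the methoxy member, and N6-C3 has made 17% of its change in bond order at the transition state of the ethyl member. At the transition state of the methoxy member, N6-C3 is less advanced than C2-C9.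

The distance across that second gap is worth a look too. The optimised structures have N6-C3 at 2.47 Å at the transition state of the cyclopropyl member and N6-C3 at 2.46 Å at the transition state of the tert-butyl member. The other two show N6-C3 at 2.43 Å at the transition state of the methoxy member and N6-C3 at 2.50 Å at the transition state of the ethyl member.

That leaves the charges on the two alkene carbons, the one carrying the varied group and the one carrying the nitro group. In rising order of the charge on C9 at the transition state: the cyclopropyl member, -0.11 e, and the ethyl member, -0.11 e, and the tert-butyl member, -0.11 e, about the same; the methoxy member, 0.08 e. In rising order of the charge on C3 at the transition state: the methoxy member, -0.18 e; the cyclopropyl member, -0.13 e, and the ethyl member, -0.13 e, and the tert-butyl member, -0.13 e, about the same.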